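Which bonds have to be made and which broken in `CN(C)[c:7]1nc[cH:9][n:2][n:8]1.c1cncc([C:1]#[CH:3])c1>>CN(C)[c:7]1nc[cH:9][c:1](-c2cccnc2)[cH:3]1.[N:2]#[N:8]`? C7-C3 and C9-C1 are the two that form, and C7-N8 and N2-C9 are the two that break. Read off the drawing, C7 carries the dimethylamino group, and the six-membered ring of the reactant holds three nitrogens: N2, N8 and one unlabelled nitrogen on the other side of C7. In the alkyne, C1 carries the pyridine ring and C3 is the end carbon with its hydrogen. The new six-membered ring of the product runs through C7, the unlabelled nitrogen, its neighbouring carbon, C9, C1 and C3, and N2 and N8 leave as dinitrogen. As drawn, from left to right, this step is a Diels-Alder reaction of a triazine or pyridazine with an alkyne in which dinitrogen leaves in the same kinetic step. From the saddle point the path followed at this level leads down to the aromatic ring and dinitrogen and passes the bicyclic adduct's geometry without stopping at a minimum.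

A sceptic asks what stands behind any barrier for this step, and the answer begins with the structures. The saddle point and the minima on both sides were optimised at B3LYP-D3(BJ)/def2-SVP, and each other level named below is a single point on those geometries. Two questions are open. How high is the barrier at each level? And how far does each number stand from the one at the level of the geometries? Before any number, a convention: unless the sentence names something else, read every energy as electronic energy at B3LYP-D3(BJ)/def2-SVP in the gas phase and every barrier as measured from the separated molecules.

The reference number is a barrier of 25.5 kcal/mol above the separated molecules, in electronic energy at B3LYP-D3(BJ)/def2-SVP in the gas phase. What comes out with the same functional and a second basis set? On those geometries the calculation gives a barrier of 23.8 kcal/mol above the separated molecules, in electronic energy at B3LYP-D3(BJ)/6-31G(d)//B3LYP-D3(BJ)/def2-SVP in the gas phase. And with another functional and another basis set on these structures? The calculation arrives at a barrier of 28.8 kcal/mol above the separated molecules, in electronic energy at M06-2X/def2-TZVP//B3LYP-D3(BJ)/def2-SVP in the gas phase. One further level on the same geometries comes to a barrier of 28.8 kcal/mol above the separated molecules, in electronic energy at ωB97X-D/6-311+G(d,p)//B3LYP-D3(BJ)/def2-SVP in the gas phase.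

Now the two ends of the step, taken in the same order. The reference here is a reaction energy that comes to -92.2 kcal/mol between the separate, relaxed molecules of the two sides, in electronic energy at B3LYP-D3(BJ)/def2-SVP in the gas phase. Next stands a reaction energy that comes to -92.7 kcal/mol between the separate, relaxed molecules of the two sides, in electronic energy at B3LYP-D3(BJ)/6-31G(d)//B3LYP-D3(BJ)/def2-SVP in the gas phase. Then comes a reaction energy that comes to -94.7 kcal/mol between the separate, relaxed molecules of the two sides, in electronic energy at M06-2X/def2-TZVP//B3LYP-D3(BJ)/def2-SVP in the gas phase. The remaining level on those geometries has a reaction energy that comes to -94.9 kcal/mol between the separate, relaxed molecules of the two sides, in electronic energy at ωB97X-D/6-311+G(d,p)//B3LYP-D3(BJ)/def2-SVP in the gas phase.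

What remains is the second question, asked of the barrier alone, level by level. In electronic energy in the gas phase, the change from B3LYP-D3(BJ)/def2-SVP to B3LYP-D3(BJ)/6-31G(d)//B3LYP-D3(BJ)/def2-SVP lowers the barrier, counted from the separated molecules, by 1.7 kcal/mol. Next, in electronic energy in the gas phase, the change from B3LYP-D3(BJ)/def2-SVP to M06-2X/def2-TZVP//B3LYP-D3(BJ)/def2-SVP raises the barrier, counted from the separated molecules, by 3.3 kcal/mol. And finally, in electronic energy in the gas phase, the change from B3LYP-D3(BJ)/def2-SVP to ωB97X-D/6-311+G(d,p)//B3LYP-D3(BJ)/def2-SVP raises the barrier, counted from the separated molecules, by 3.3 kcal/mol.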